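Let us start with what the board shows: `COc1ccc([C:1]#[N+:9][O-:8])cc1.N#C[C:3]#[C:6]C#N>>COc1ccc(-[c:1]2[n:9][o:8][c:6](C#N)[c:3]2C#N)cc1`. C3 and C6 are the two carbons of the triple bond in `N#C[C:3]#[C:6]C#N`, and each of them carries a cyano group. C1 carries the aryl ring, and N9 and O8 sit in a chain behind it. Two bonds form, C1-C3 and O8-C6, and the atoms C1, N9, O8, C6 and C3 close into a ring of five atoms.

Now the one change. We set `O=[N+]([O-])c1ccc([C:1]#[N+:9][O-:8])cc1` beside `COc1ccc([C:1]#[N+:9][O-:8])cc1`. The group that varies stands on C1, where a new bond forms: 4-methoxyphenyl in one member, 4-nitrophenyl in the other. The methoxy or nitro group itself sits at the para position, across the ring from the carbon joined to C1. So the two ends of the change are a ring apart.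

What would one expect from the structures alone? The forecaster reasoned that the alkyne with its two cyano groups would be the electron-poor partner. It argued that the filled orbital of the aryl nitrile oxide would feed the empty orbital of the alkyne. A methoxy group should push density through the ring and raise that filled orbital, while a nitro group should pull density out and lower it. The forecaster expected the lower barrier for the 4-methoxyphenyl member. The forecaster thought the phenyl ring between the group and C1 would damp the effect, and it guessed a figure for the gap.

What follows is electronic energy at ωB97M-V/def2-TZVP on geometries from B3LYP-D3(BJ)/def2-SVP in the gas phase, with each barrier counted from the separated molecules, wherever nothing else is named. On the ordering of the two members, the blind forecast that the 4-methoxyphenyl member would have the lower barrier holds: the barrier in electronic energy above the separated molecules at ωB97M-V/def2-TZVP//B3LYP-D3(BJ)/def2-SVP in the gas phase for the 4-nitrophenyl member, 11.6 kcal/mol, is higher than that for the 4-methoxyphenyl member, 8.5 kcal/mol. The blind forecast of 2.0 kcal/mol for the gap by which the 4-methoxyphenyl member would lie below the other, both barriers taken in electronic energy above the separated molecules at ωB97M-V/def2-TZVP//B3LYP-D3(BJ)/def2-SVP in the gas phase, came out 1.1 kcal/mol too small, which counts as a hit. Read from one member to the other, the barrier in electronic energy above the separated molecules at ωB97M-V/def2-TZVP//B3LYP-D3(BJ)/def2-SVP in the gas phase of the 4-nitrophenyl member lies 3.1 kcal/mol above that of the 4-methoxyphenyl member.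

What do we look at once the barriers are on the board? Each member's transition state, one forming bond at a time. The bond orders are of Wiberg's kind, in the IAO basis, at B3LYP-D3(BJ)/def2-SVP. The aryl group stands on C1. The next bond to ask about is C1-C3, and beside it O8-C6.

The 4-methoxyphenyl member shows lengths of 2.27 Å for C1-C3 and 2.14 Å for O8-C6 at the transition state of the 4-methoxyphenyl member. Comparing its two forming bonds, at the transition state of the 4-methoxyphenyl member, O8-C6 and C1-C3 are about equally far along. The 4-nitrophenyl member shows lengths of 2.24 Å for C1-C3 and 2.18 Å for O8-C6 at the transition state of the 4-nitrophenyl member. Setting the two saddle points side by side, the two members are about the same in the C1-C3 distance, the mean share of their change in bond order that the two forming bonds have made and the synchronicity, all at the transition state. Turning to O8-C6, O8-C6 at the transition state of the 4-nitrophenyl member, 2.18 Å, is longer than that bond at the transition state of the 4-methoxyphenyl member, 2.14 Å. As for the place of the saddle point on the path, the transition state is early in both members.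

And where does the step end? The drawn product is `COc1ccc(-c2noc(C#N)c2C#N)cc1`, and this member comes to a reaction energy of -83.0 kcal/mol in electronic energy between the separate, relaxed molecules of the two sides at ωB97M-V/def2-TZVP//B3LYP-D3(BJ)/def2-SVP in the gas phase for the 4-methoxyphenyl member. Its partner, `N#Cc1onc(-c2ccc([N+](=O)[O-])cc2)c1C#N`, comes to a reaction energy of -82.0 kcal/mol in electronic energy between the separate, relaxed molecules of the two sides at ωB97M-V/def2-TZVP//B3LYP-D3(BJ)/def2-SVP in the gas phase for the 4-nitrophenyl member.

One more pair of barriers closes the board: the barrier in electronic energy above the separated molecules at B3LYP-D3(BJ)/def2-SVP in the gas phase for the 4-methoxyphenyl member, 6.3 kcal/mol, is lower than that for the 4-nitrophenyl member, 9.7 kcal/mol.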